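I start at the reactant end of the path, where the azide and the isothiocyanate are still two separate molecules with nothing joined between them, and the whole change as drawn is `COC(=O)C[N:4]=[N+:2]=[N-:1].c1ccc([N:9]=[C:5]=[S:8])cc1>>COC(=O)C[n:4]1[n:2][n:1]/[c:5](=[N:9]/c2ccccc2)[s:8]1`. As drawn, from left to right, this step is a 1,3-dipolar cycloaddition of an organic azide to an isothiocyanate. This way round at the carbon-sulfur double bond is one of several ways in which these two partners could add: at either double bond of the isothiocyanate group, and either way round at each; calculation alone does not settle which way such partners take in an experiment.

Now the drawing itself. In the azide three nitrogens stand in a chain: N4 carries the methylene group of the ester side chain, N2 sits in the middle with the formal plus charge, and N1 is the terminal nitrogen with the formal minus charge. In the isothiocyanate, C5 is the central carbon, with S8 on one side and N9 on the other, and N9 carries the phenyl ring. Two bonds form, N4-S8 and N1-C5, one at each outer nitrogen of the azide. The product as drawn holds a five-membered ring. Its members are N4, N2, N1, C5 and S8, and N9 stays outside it, on C5. The ester group and the phenyl ring are drawn alike on both sides, so my eye goes to those two new bonds alone.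

Before I read any number, the terms need fixing. Here the level is B3LYP-D3(BJ)/def2-SVP in the gas phase, energies are told in electronic energy and a barrier is measured from the complex of the two partners, save where something else is named. The bond orders are of Wiberg's kind, in the IAO basis and the charges are IAO charges. The path has a single stage.

Where does the transition state lie? The transition state is reached at 42% of the stretch of the path in which the bonds change. At that point I read N4-S8 and N1-C5, the two bonds I came for: once 42% of the stretch of the path in which the bonds change lies behind, the electronic energy at B3LYP-D3(BJ)/def2-SVP in the gas phase has come to 40.3 kcal/mol above the complex of the two partners; N4-S8 measures 2.43 Å (bond order 0.31), N1-C5 measures 1.90 Å (0.46).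

How high is the barrier, then? The two partners have to get over a barrier that comes to 40.3 kcal/mol above the complex of the two partners, in electronic energy at B3LYP-D3(BJ)/def2-SVP in the gas phase. The second method gives the step a barrier that comes to 42.1 kcal/mol above the complex of the two partners, in electronic energy at ωB97M-V/def2-TZVP//B3LYP-D3(BJ)/def2-SVP in the gas phase.

How far have the two forming bonds come at the transition state? At the transition state the two forming bonds stand, on average, at 37% of their change in bond order; under 40% counts as early and over 60% as late, so it is early; the per cent of the stretch measures something else, the place on the way.

On the product side of the pass, I look again at N4-S8 and N1-C5: once 77% of the stretch of the path in which the bonds change lies behind, the electronic energy at B3LYP-D3(BJ)/def2-SVP in the gas phase has come to 26.0 kcal/mol above the complex of the two partners; N4-S8 measures 2.12 Å (bond order 0.69), N1-C5 measures 1.48 Å (0.99).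

Note that the point at 77% of that stretch is not the path's end: its energy stands 18.9 kcal/mol above the minimum at the product end of the path. The full step carries a 7.1 kcal/mol reaction energy between the minima at the two ends of the path, in electronic energy at B3LYP-D3(BJ)/def2-SVP in the gas phase.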